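`C/[C:7](=[CH:4]/[C:9](C(F)(F)F)=[O:1])[O:8][C:3](=O)c1cccc([N+](=O)[O-])c1`

The bond O1-C3 forms and the bond O8-C3 breaks, both at the acyl carbon C3. The starting material is `C/[C:7](=[CH:4]/[C:9](C(F)(F)F)=[O:1])[O:8][C:3](=O)c1cccc([N+](=O)[O-])c1`, an enol ester. Read it from the left: a methyl group sits on C7, C7 is double-bonded to C4, which carries one hydrogen, and C4 is joined to C9. C9 is a ketone carbon: it carries a trifluoromethyl group and its double bond to O1. C7 also carries O8, and O8 is the link to C3, the carbonyl carbon of the ester. C3 keeps its own carbonyl oxygen and its aromatic ring, a benzene ring with a nitro group in the meta position relative to C3.

So the acyl group, C3 with its carbonyl oxygen and its ring, moves from O8 to O1, across the three-carbon chain C7, C4, C9. No carbon-carbon bond is cut in this move. The double bonds of the chain shift with it. C9-C4 rises to a double bond and C7-O8 rises to a double bond. O1-C9 drops to a single bond and C4-C7 drops to a single bond.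

The product is `C[C:7](/[CH:4]=[C:9](/C(F)(F)F)[O:1][C:3](=O)c1cccc([N+](=O)[O-])c1)=[O:8]`, again an enol ester, now at the other end of the chain. The methyl group stays on C7, which is now a ketone carbon with O8 as its carbonyl oxygen, so that end of the product is an acetyl group. The trifluoromethyl group stays on C9, and C9 now carries O1 as well, so it is the enol carbon that holds the ester. C4 still carries its one hydrogen and sits between C7 and C9. The nitrobenzoyl group reaches the product unchanged, with the ring and its nitro group still on C3. Both ends of the reaction hold the same atoms, so the product is an isomer of the starting material.

A card of this reaction's class is counted over 35 reactions that we have computed ourselves, each with a path that joins its two ends; each is, as drawn, a 1,5-shift of an acyl group between the two oxygens of an enol ester of a 1,3-dicarbonyl compound; all of them start from an enol formate, acetate or other ester formed at the acetyl group of a 1,3-diketone, or an enol acetate formed at the formyl group of a 3-oxoaldehyde, and have 14 to 23 non-hydrogen atoms in all; of this reaction the same holds, and the card was counted without it. At ωB97M-V/def2-TZVP//B3LYP-D3(BJ)/def2-SVP in the gas phase, all energies are electronic; a barrier counts from the minimum at the reactant end of the path. From 12.4 kcal/mol to 16.6 kcal/mol run the middle eight tenths of the card's barriers; their median, 14.5 kcal/mol, is what the card estimates for this reaction. The card's test on itself: each member is left out in turn and given the median of the others; the mean absolute error is 1.1 kcal/mol, and 77% of the estimates lie within two kcal/mol. This reaction's calculated barrier is 17.5 kcal/mol. Against the card's middle eight tenths this barrier lies over the span's upper end. The estimate came out 3.0 kcal/mol too low, a miss larger than the card's mean error of 1.1 kcal/mol. At the saddle point, O1-C3: between 1.67 Å and 1.78 Å in eight of ten of the card's reactions, 1.75 Å in their median, which is the estimate, 1.76 Å in the calculation, 0.01 Å apart; O8-C3: between 1.68 Å and 1.80 Å in eight of ten of the card's reactions, 1.76 Å in their median, which is the estimate, 1.76 Å in the calculation, 0.00 Å apart. Judged by how far the bond changes have come, the transition state is central.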